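Let us start with the bonds. In `C[C:2](=[O:8])[N:1](C)[CH:4](C)O` the carbon C4, which carries a hydroxyl group and a methyl group, is attached to the amide nitrogen N1. On the way to `C/[C:2]([O:8][CH:4](C)O)=[N:1]/C` the bond C4-N1 breaks and the bond C4-O8 forms. You can read the accompanying changes off the drawings: C2-O8 drops to a single bond, and C2-N1 rises to a double bond. So the carbon substituent migrates from the nitrogen to the oxygen of the same amide group, and an acetamide turns into an imidate.

What does the saddle point look like? Count the reacting atoms: N1, C2, O8 and C4. At the transition state they form a ring of four atoms.

Now you need an energy, and with it a convention. Throughout this talk, the level is B3LYP-D3(BJ)/def2-SVP in the gas phase and the energies are given in electronic energy, unless something else is named; a barrier is counted from the minimum at the reactant end of the path. The saddle point and the minima on both sides were optimised there, and every other level is a single point on those structures.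

Here are your questions. How high is the barrier at the geometry's own level? What does each of the other levels give for it? By how much does each differ?

For the barriers, with the saddle point and the minima on both sides kept as optimised at B3LYP-D3(BJ)/def2-SVP, the barrier in electronic energy above the minimum at the reactant end of the path in the gas phase comes to 79.9 kcal/mol at B3LYP-D3(BJ)/def2-SVP, 80.5 kcal/mol at B3LYP/def2-SVP, 81.9 kcal/mol at M06-2X/def2-TZVP and 80.1 kcal/mol at ωB97M-V/def2-TZVP.

And the reaction energy? At the geometry's own level you find a reaction energy in electronic energy between the minima at the two ends of the path at B3LYP-D3(BJ)/def2-SVP in the gas phase that comes to 21.2 kcal/mol. The same functional taken by itself yields a reaction energy in electronic energy between the minima at the two ends of the path at B3LYP/def2-SVP//B3LYP-D3(BJ)/def2-SVP in the gas phase that comes to 20.7 kcal/mol. The next level delivers a reaction energy in electronic energy between the minima at the two ends of the path at M06-2X/def2-TZVP//B3LYP-D3(BJ)/def2-SVP in the gas phase that comes to 19.2 kcal/mol. The remaining one has a reaction energy in electronic energy between the minima at the two ends of the path at ωB97M-V/def2-TZVP//B3LYP-D3(BJ)/def2-SVP in the gas phase that comes to 20.4 kcal/mol.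

Now the shifts of the barrier, in the same order. As for the dispersion term, at B3LYP-D3(BJ)/def2-SVP, in electronic energy, the D3(BJ) dispersion term moves the barrier, counted from the minimum at the reactant end of the path, by 0.6 kcal/mol, which counts as about the same. Next, going from B3LYP-D3(BJ)/def2-SVP to M06-2X/def2-TZVP//B3LYP-D3(BJ)/def2-SVP, in electronic energy in the gas phase, raises the barrier, counted from the minimum at the reactant end of the path, by 1.9 kcal/mol. Finally, going from B3LYP-D3(BJ)/def2-SVP to ωB97M-V/def2-TZVP//B3LYP-D3(BJ)/def2-SVP, in electronic energy in the gas phase, moves the barrier, counted from the minimum at the reactant end of the path, by 0.2 kcal/mol, which counts as about the same.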